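How high is the barrier between an open chain and a ring in the step on the board today? Here is the step as drawn: `Fc1cccc([C:5]#[N+:8][CH-:6][C:2](C(F)(F)F)=[O:3])c1>>Fc1cccc(-[c:5]2[o:3][c:2](C(F)(F)F)[cH:6][n:8]2)c1`.

As drawn, from left to right, this step is a ring closure of a C-acyl nitrile ylide to an oxazole.

Which atoms have to meet? Start on the left side. C5 carries the fluorophenyl ring and is drawn with a triple bond to N8, which holds the formal positive charge. N8 is joined to C6, a carbon with one hydrogen and the formal negative charge. C6 is joined to C2, and C2 bears the trifluoromethyl group and a double bond to O3. Now look at the right side, where you find a five-membered ring with one oxygen and one nitrogen in it. Follow the chain and you see C5 and O3 at its two ends, so C5-O3 is the bond that forms and closes the ring. The drawing asks for changes around it too: C2-O3 drops to a single bond, C5-N8 drops to a double bond, and C6-C2 gains double-bond character.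

That leaves you with three questions. How long is the new bond at the transition state? How far have the bonds around it moved by then? And does O3 hand charge to C5 on the way?

Charges are IAO charges and bond orders are Wiberg bond orders in the IAO basis, at B3LYP-D3(BJ)/def2-SVP.

Take the length. The optimised transition state has a C5-O3 distance of 2.48 Å at the transition state, and the finished ring has a C5-O3 distance of 1.36 Å at the product end of the path. What does the bond order say? The calculation finds a C5-O3 bond order of 0.18 at the transition state, and C5-O3 has made 10% of its change in bond order. And the neighbouring bonds? Here you read a C6-C2 bond order of 1.28, a C5-N8 bond order of 2.24 and a C2-O3 bond order of 1.59.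

Now the charges on the two atoms that meet. The path starts with 0.19 e on C5 at the reactant end of the path and -0.47 e on O3. The saddle point carries 0.24 e on C5 at the transition state and -0.47 e on O3.

So where between the two ends does this point lie? This is an early transition state.

Back to the opening question, then. Here the level is ωB97X-D/def2-TZVP//B3LYP-D3(BJ)/def2-SVP in the gas phase, energies are told in free energy (low modes after Grimme, 1 atm) and a barrier is measured from the minimum at the reactant end of the path, save where something else is named. For this ring closure the calculation gives a barrier that comes to 2.7 kcal/mol above the minimum at the reactant end of the path, in free energy (low modes after Grimme, 1 atm) at ωB97X-D/def2-TZVP//B3LYP-D3(BJ)/def2-SVP in the gas phase.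

And where does the step end? The path closes with a reaction energy of -41.1 kcal/mol between the minima at the two ends of the path, in free energy (low modes after Grimme, 1 atm) at ωB97X-D/def2-TZVP//B3LYP-D3(BJ)/def2-SVP in the gas phase.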